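I start with the bonds to be made and broken in `C[C:6](/[CH:7]=[CH:4]\O)=[C:1](\C)N>>C[C:6]1=[CH:7][CH:4](O)[C:1]1(C)N`. C1-C4 forms, and it is the one new bond. C1-C6 drops to a single bond. C4-C7 drops to a single bond. C6-C7 rises to a double bond. No bond is lost outright, and no atom comes or goes. C1 carries a methyl group and an amino group, C6 carries a methyl group, and C4 carries a hydroxy group. In the drawn product, C1, C6, C7 and C4 close a four-membered ring. At the saddle point the reacting atoms form a ring of four atoms.

That settles the bonds, and now I need energies. The level is B3LYP-D3(BJ)/def2-SVP in the gas phase and the energies are given in electronic energy, unless something else is named; a barrier is counted from the minimum at the reactant end of the path. The saddle point and the minima on both sides were optimised at B3LYP-D3(BJ)/def2-SVP, and every other level is a single point on those geometries. What stands open is plain. How high is this barrier? How far does the number differ from one level to the next? What is the reaction energy at each level?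

I want the differences in hand before any barrier. I take the dispersion term on its own. At B3LYP-D3(BJ)/def2-SVP, in electronic energy, the D3(BJ) dispersion term moves the barrier, counted from the minimum at the reactant end of the path, by 1.0 kcal/mol, which counts as about the same. I note that and go to the next name on my list. Set against B3LYP-D3(BJ)/def2-SVP, M06-2X/def2-TZVP//B3LYP-D3(BJ)/def2-SVP raises the barrier, counted from the minimum at the reactant end of the path, by 2.9 kcal/mol, both in electronic energy in the gas phase. I note that too and go to the remaining level. Set against B3LYP-D3(BJ)/def2-SVP, ωB97M-V/def2-TZVP//B3LYP-D3(BJ)/def2-SVP raises the barrier, counted from the minimum at the reactant end of the path, by 1.5 kcal/mol, both in electronic energy in the gas phase.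

Now I turn to the barriers themselves, in the same order, beginning at the level of the geometries. The calculation finds a barrier in electronic energy above the minimum at the reactant end of the path at B3LYP-D3(BJ)/def2-SVP in the gas phase that comes to 57.3 kcal/mol. Next comes a barrier in electronic energy above the minimum at the reactant end of the path at B3LYP/def2-SVP//B3LYP-D3(BJ)/def2-SVP in the gas phase that comes to 58.3 kcal/mol. Then I write down a barrier in electronic energy above the minimum at the reactant end of the path at M06-2X/def2-TZVP//B3LYP-D3(BJ)/def2-SVP in the gas phase that comes to 60.2 kcal/mol. The list closes with a barrier in electronic energy above the minimum at the reactant end of the path at ωB97M-V/def2-TZVP//B3LYP-D3(BJ)/def2-SVP in the gas phase that comes to 58.8 kcal/mol.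

That leaves the two ends of the path, and I keep the same order. At the start stands a reaction energy of 14.2 kcal/mol in electronic energy between the minima at the two ends of the path at B3LYP-D3(BJ)/def2-SVP in the gas phase. Next I have a reaction energy of 14.5 kcal/mol in electronic energy between the minima at the two ends of the path at B3LYP/def2-SVP//B3LYP-D3(BJ)/def2-SVP in the gas phase. Then comes a reaction energy of 10.4 kcal/mol in electronic energy between the minima at the two ends of the path at M06-2X/def2-TZVP//B3LYP-D3(BJ)/def2-SVP in the gas phase. The remaining level leaves me with a reaction energy of 8.1 kcal/mol in electronic energy between the minima at the two ends of the path at ωB97M-V/def2-TZVP//B3LYP-D3(BJ)/def2-SVP in the gas phase.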